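`CO[c:9]1[cH:2][cH:3]o[cH:6]1.C/[N:7]=[CH:1]/c1cccnc1`

What does moving the ring nitrogen of the pyridyl group on C1 do to the barrier and the transition state of the cycloaddition of a methoxyfuran with an imine?

As drawn, the 3-pyridyl reaction is `CO[c:9]1[cH:2][cH:3]o[cH:6]1.C/[N:7]=[CH:1]/c1cccnc1>>CO[C:9]1=[CH:2][C@H:3]2O[C@@H:6]1[C@H:1](c1cccnc1)[N:7]2C`, and the 4-pyridyl member joins the same furan `CO[c:9]1[cH:2][cH:3]o[cH:6]1` to the imine `C/[N:7]=[CH:1]/c1ccncc1`. On the furan the methoxy group sits on C9, next to C6 and C2, and the ring oxygen joins C3 and C6. On the imine a methyl group sits on N7 and the pyridyl ring sits on C1. In the product C6-C1 is a new bond and C3-N7 is a new bond. C1-N7 drops to a single bond, C6-C9 drops to a single bond, C2-C3 drops to a single bond, and C9-C2 rises to a double bond. The varied group therefore stands directly on an atom that gains a bond. The one change lies inside that group: the ring nitrogen stands meta to the ring carbon joined to C1 in the 3-pyridyl member and para to it in the 4-pyridyl member.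

From these structures the forecaster reasoned that the furan would give electron density to the imine. It expected a lower empty orbital on the imine to mean a lower barrier. It reasoned that a para nitrogen could take up developing charge by direct conjugation. It reasoned that a meta nitrogen would act mostly by induction. The forecaster concluded that the 4-pyridyl imine would have the lower barrier. The forecaster reasoned that both rings would draw electron density from C1, and it judged the size of the gap on that ground.

Unless the sentence names something else, read every energy as electronic energy at ωB97M-V/def2-TZVP on geometries from B3LYP-D3(BJ)/def2-SVP in the gas phase and every barrier as measured from the separated molecules. On the order of the two members, the blind forecast that the 4-pyridyl member would have the lower barrier holds: the barrier in electronic energy above the separated molecules at ωB97M-V/def2-TZVP//B3LYP-D3(BJ)/def2-SVP in the gas phase for the 4-pyridyl member, 23.2 kcal/mol, is lower than that for the 3-pyridyl member, 25.3 kcal/mol. In the calculation, the barrier in electronic energy above the separated molecules at ωB97M-V/def2-TZVP//B3LYP-D3(BJ)/def2-SVP in the gas phase of the 4-pyridyl member lies 2.1 kcal/mol below that of the 3-pyridyl member. The blind forecast of 1.5 kcal/mol for the gap by which the 4-pyridyl member would lie below the other, both barriers taken in electronic energy above the separated molecules at ωB97M-V/def2-TZVP//B3LYP-D3(BJ)/def2-SVP in the gas phase, came out 0.6 kcal/mol too small, which counts as a hit.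

Both members have an exo transition state, with the reacting atoms in a ring of six atoms. Bond orders are Wiberg bond orders in the IAO basis, at B3LYP-D3(BJ)/def2-SVP. The pyridyl ring sits on C1. The bond to ask about next is C6-C1, with C3-N7 as its partner. In the optimised structures, at the transition state of the 4-pyridyl member, C3-N7 and C6-C1 are about equally far along. Across the pair, the two members are about the same in the mean share of their change in bond order that the two forming bonds have made, the share of its change in bond order that C6-C1 has made, the share of its change in bond order that C3-N7 has made and the synchronicity, all at the transition state. Along the path, the transition state is central in both members.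

At the product end of the step, the reaction energy in electronic energy between the separate, relaxed molecules of the two sides at ωB97M-V/def2-TZVP//B3LYP-D3(BJ)/def2-SVP in the gas phase for the 4-pyridyl member, -7.8 kcal/mol, is lower than that for the 3-pyridyl member, -6.2 kcal/mol. For the level of the geometries, the barrier in electronic energy above the separated molecules at B3LYP-D3(BJ)/def2-SVP in the gas phase for the 3-pyridyl member, 23.1 kcal/mol, is higher than that for the 4-pyridyl member, 21.1 kcal/mol.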